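Question: for the rearrangement `[H]/N=[C:8](/O[C:3](C)=[O:5])[C:9](C)=O>>[H]/N=[C:8]1/O[C:3]1(C)[O:5][C:9](C)=O`, how high is the barrier, how long are the changing bonds at the saddle point, and where along the path does that saddle point lie?

The forecaster could see the two drawn structures, the list of bonds that change, and the method to be used; it saw no energy, no distance and no bond order. The structures themselves say this. In the reactant `[H]/N=[C:8](/O[C:3](C)=[O:5])[C:9](C)=O` the imine carbon C8 carries an acetyl group through C9 and an acetoxy group through the ester oxygen. In the product `[H]/N=[C:8]1/O[C:3]1(C)[O:5][C:9](C)=O` a ring of three atoms has closed, made of C8, C3 and that ester oxygen. The bonds C8-C3 and C9-O5 form. The bond C8-C9 breaks. The bond C3-O5 drops to a single bond. The acetyl group therefore moves from carbon to oxygen in the same step in which the small ring is made.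

The forecaster reasoned that nothing in the reactant is prepared for this change. It thought that C3 would have to give up its flat carbonyl arrangement, and that C8 would have to release its acetyl group. The forecaster judged the ring product to be much the poorer in energy, so it expected a saddle point that looks like the product. It argued that the carbonyl group on C9 and the waiting oxygen O5 would ease the transfer somewhat, and it guessed a barrier of the size it associated with a pericyclic-type rearrangement that also builds a small ring. From the late position the forecaster inferred that the new ring bond should already be rather short. The departing acetyl carbon should, to the forecaster, be clearly stretched away from C8.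

Now to the calculation, geometry first. At the saddle point the reacting atoms C8, C3, O5 and C9 form a ring of four atoms, and the structure has a single imaginary frequency of 845i cm-1. The breaking bond starts from a C8-C9 distance of 1.53 Å at the reactant end of the path, and the optimised saddle point shows a C8-C9 distance of 2.03 Å at the transition state. The forecast of 2.00 Å for C8-C9 was 0.03 Å too short, which counts as a hit. The ring-closing contact appears with a C8-C3 distance of 1.72 Å, on its way to a C8-C3 distance of 1.45 Å at the product end of the path. On this length, the blind forecast of 1.95 Å for C8-C3 at the transition state was 0.23 Å too long. The third contact, between the acetyl carbon and the oxygen that receives it, comes with a C9-O5 distance of 1.85 Å.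

The energy is the next item, and it needs a convention: unless something else is named, an energy here is an electronic energy at ωB97M-V/def2-TZVP on geometries from B3LYP-D3(BJ)/def2-SVP in the gas phase, and a barrier is counted from the minimum at the reactant end of the path. The functionals can be set side by side: with the saddle point and the minima on both sides kept as optimised at B3LYP-D3(BJ)/def2-SVP, the barrier in electronic energy above the minimum at the reactant end of the path in the gas phase comes to 83.4 kcal/mol at B3LYP-D3(BJ)/def2-SVP, 82.7 kcal/mol at M06-2X/def2-TZVP and 82.7 kcal/mol at ωB97M-V/def2-TZVP. The step ends with a reaction energy in electronic energy between the minima at the two ends of the path at ωB97M-V/def2-TZVP//B3LYP-D3(BJ)/def2-SVP in the gas phase that comes to 21.7 kcal/mol. The climb itself is a barrier in electronic energy above the minimum at the reactant end of the path at ωB97M-V/def2-TZVP//B3LYP-D3(BJ)/def2-SVP in the gas phase that comes to 82.7 kcal/mol. The blind forecast of 45.0 kcal/mol for the barrier in electronic energy above the minimum at the reactant end of the path at ωB97M-V/def2-TZVP//B3LYP-D3(BJ)/def2-SVP in the gas phase was 37.7 kcal/mol too low.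

What remains is the place of the saddle point on the path, which is read from bond orders. A word on definitions: the bond orders are of Wiberg's kind, in the IAO basis and the charges are IAO charges, at B3LYP-D3(BJ)/def2-SVP. For the ring bond, C8-C3 stands at 50% of its change in bond order at the transition state. For the acetyl transfer, C9-O5 stands at 34% of its change in bond order, and C8-C9 stands at 65% of its change in bond order. Over all of them, the three forming and breaking bonds have made 50% of their change in bond order on average. As to position, the blind forecast that the transition state would be late does not hold: this is a central transition state.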